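`[C@@H:7]1([CH3:8])[O:5][C@@H:2]([CH3:9])[CH2:3][N:1](/[C:6](S)=[N:10]/N=C(\C)c2c3ccccc3ccn2)[CH2:4]1`

Every bond stays put across this step: the isoquinoline, the nitrogen chain running from it to C6, the sulfur on C6 and the methyl groups on the ring all come out exactly as they went in. Here is the molecule, drawn once for both ends: `[C@@H:7]1([CH3:8])[O:5][C@@H:2]([CH3:9])[CH2:3][N:1](/[C:6](S)=[N:10]/N=C(\C)c2c3ccccc3ccn2)[CH2:4]1`. The moving part is the ring C3-C2-O5-C7-C4-N1, with N1 tied to C6 and O5 sitting between the methyl-bearing carbons. What happens here is a morpholine ring moving out of its chair. So in these notes I follow ring atoms only and treat the rest as luggage. C9 on C2 is equatorial and C8 on C7 is axial in the starting chair. Energies and geometries were taken from a neural network potential named OrbMol v2.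

The forecaster began from the drawing alone and saw the methyls lying trans across the ring oxygen, which left the starting chair already somewhat strained. That penalty looked mild, since C8 faced only the axial hydrogen on C2 and the flattened N1, although the short carbon-oxygen bonds pulled it in a little. The forecaster reasoned that N1 fed into C6 and lay almost planar, making torsions about it cheaper to change, while the sulfur and the chain on C6 still pressed on the hydrogens of C3 and C4. Rotation about C6-N1 seemed unnecessary, and the isoquinoline side was judged a spectator. The forecaster then took a plain ring of this size as the reference and decided that the trans arrangement allowed a twist-boat with both methyls pseudo-equatorial, shedding the axial penalty. The ring oxygen and planar nitrogen were thought to ease eclipsing as well, which brought the end point down, while the barrier came down by only part as much, since the transition state gained only part of that relief.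

On to the calculation, which carries the ring from a minimum over a saddle point to the next minimum. A chair stands at the start and a boat-like form at the end. The total pucker of the ring is 0.55 Å in the chair, 0.54 Å at the top and 0.73 Å in the boat-like form. The twist about C6-N1 (zero when flat) measures about 5° at the top. Next comes the energy ledger. The measure is gas-phase electronic energy, from the starting form. The ring pays a climb of 9.3 kcal/mol to the saddle point. One initial conformer underlies the barrier. How did the forecast do on the climb? The guess for the barrier, 9.0 kcal/mol, lay 0.3 kcal/mol too low. The step ends 3.3 kcal/mol above its start. And the end of the step? On end minus start the forecaster offered 4.0 kcal/mol, which is 0.7 kcal/mol too high. The boat-like form then sits behind a return barrier of 6.0 kcal/mol. Worth copying down beside these figures. The potential was fitted to ωB97M-V in def2-TZVPD. One line for the margin: a chair with an axial group need not be the lower of the ring's two chairs. The story here stops at the boat-like form. The step stops short of the opposite chair, which was left out.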